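The bonds to be made and broken are read off the reaction as drawn, `[CH:9]#[N+:4][CH2-:7].C[C:8](C)=[CH:1]C=O>>C[C:8]1(C)[CH2:7][N:4]=[CH:9][C@H:1]1C=O`.

As drawn, from left to right, this step is a 1,3-dipolar cycloaddition of a nitrile ylide to an alkene.

The left side holds two molecules. The nitrile ylide `[CH:9]#[N+:4][CH2-:7]` is a chain of three heavy atoms, C9, N4 and C7, with a formal positive charge on N4 and a formal negative charge on C7; C9 bears one hydrogen and C7 bears two. The unsaturated aldehyde `C[C:8](C)=[CH:1]C=O` has its carbon-carbon double bond between C8, which carries two methyl groups, and C1, which carries one hydrogen and the aldehyde group. Two bonds form, C9-C1 and C7-C8, each from one end of the ylide to one carbon of the alkene. C1-C8 drops to a single bond. The triple bond of the ylide stands as a carbon-nitrogen double bond on the right, and both formal charges are gone. The right side holds one molecule, `C[C:8]1(C)[CH2:7][N:4]=[CH:9][C@H:1]1C=O`, a cyclic imine with a five-membered ring of four carbon atoms and one nitrogen. In this product C8 is a quaternary carbon, and C1 is a stereocentre, drawn as one configuration.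

A reaction energy here is the product side's energy less the reactant side's, taken between the separate, relaxed molecules of the two sides; in this class two molecules become one; energies, geometries and harmonic frequencies alike come from B3LYP-D3(BJ)/def2-SVP, gas phase; 298.15 K, every species an ideal gas at 1 atm. The correction of this step is +19.2 kcal/mol: its reaction energy is -61.9 kcal/mol in electronic energy and -42.7 kcal/mol in free energy. By itself the entropy term is +14.9 kcal/mol: of two molecules' translation and rotation only one molecule's is left in the product; zero-point energy and thermal enthalpy make up the other +4.3 kcal/mol of the correction. For the 22,021 computed steps of whatever class in which two molecules become one, the largest with 28 non-hydrogen atoms, the correction has a median of +18.1 kcal/mol, and four in five lie between +16.1 kcal/mol and +19.7 kcal/mol; so a step of no known class is estimated by its electronic reaction energy plus 18.1 kcal/mol, with 2.0 kcal/mol as the margin. That margin comes from the classes counted, most of them cycloadditions, and does not hold for every class: many steps that join two molecules add only about 15 kcal/mol. Set apart as this class, 262 counted steps show a median correction of +19.4 kcal/mol, with +18.3 kcal/mol to +20.3 kcal/mol for four in five; this step lies inside that range. Knowing the class sharpens the estimate: add 19.4 kcal/mol to the electronic reaction energy of a further step to reach the one in free energy, margin 1.1 kcal/mol (how far that range reaches from its median); both margins are on the correction between the two kinds of energy, neither on the level's own error. For this step the coarser estimate is -43.8 kcal/mol, the computed value -42.7 kcal/mol: 1.1 kcal/mol away, inside the coarser rule's margin of 2.0 kcal/mol. By the class's median, -61.9 kcal/mol plus 19.4 kcal/mol, the estimate for this step is -42.5 kcal/mol: a gap of 0.2 kcal/mol to the computed -42.7 kcal/mol, inside the class's margin of 1.1 kcal/mol; the nearer estimate is the class's. On the same geometries the more reliable ωB97M-V/def2-TZVP gives this step an electronic reaction energy of -70.8 kcal/mol.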